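Do the two hydrogens leave the ring and reach the alkyne one after the other, or in one passage over a single saddle point?

Write the step down first: `C[C:6]1=[CH:2][CH2:10][CH2:7][CH:4]=[C:5]1F.[CH:12]#[CH:11]>>C[c:6]1[cH:2][cH:10][cH:7][cH:4][c:5]1F.[CH2:12]=[CH2:11]`

As drawn, from left to right, this step is a transfer of two hydrogens from a cyclohexadiene to an alkyne, drawn as one step.

Partner A is `C[C:6]1=[CH:2][CH2:10][CH2:7][CH:4]=[C:5]1F`, which bears C2, H10, C4, C5, C6, C7, C10 and H7, and partner B is `[CH:12]#[CH:11]`, which bears C11 and C12.

Now read the drawing with me. Partner A has a ring of six carbons. Its double bonds are C6-C2 and C4-C5, a methyl group stands on C6, and fluorine stands on C5. C10 and C7 are joined to each other, and each carries one hydrogen that moves: H10 on C10, H7 on C7. Neither the methyl group nor the fluorine sits on C10 or C7.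

What has to happen? H10-C10 and C7-H7 break, while H10-C12 and H7-C11 form. You also see C12-C11 go from a triple to a double bond.

So you have questions to carry with you. How long are these four bonds at the saddle point? How far has each one come? Which partner gives up charge?

Go to the saddle point, which has a single imaginary frequency of 1277i cm-1. There you find 1.51 Å for H10-C12 and 1.51 Å for H7-C11 and 1.26 Å for H10-C10 and 1.25 Å for C7-H7 at the transition state. Set beside these the start of the path, with an H10-C10 distance of 1.11 Å at the reactant end of the path and a C7-H7 distance of 1.10 Å.

Is this one event? The path runs in one stage. Along the path H10-C12 and H7-C11 change together, and along the path C7-H7 and H10-C10 change together.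

How far has each bond come? Charges are IAO charges and bond orders are Wiberg bond orders in the IAO basis, at B3LYP-D3(BJ)/def2-SVP. On average the four forming and breaking bonds stand at 34% of their change in bond order at the transition state. H10-C12, H7-C11, H10-C10 and C7-H7 are about equally far along at the transition state, and the transition state is early. In partner B you find C12-C11 with a bond order of 2.48 at the transition state.

Which partner gives electrons? Partner A has given up 0.12 e of charge at the transition state, and partner B has taken up 0.12 e of charge at the transition state. And the frontier orbitals? The gap from the HOMO of partner A to the LUMO of partner B at B3LYP-D3(BJ)/def2-SVP, 6.8 eV, is smaller than the gap from the HOMO of partner B to the LUMO of partner A at B3LYP-D3(BJ)/def2-SVP, 7.2 eV.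

Now the energy, with one convention for it: unless something else is named, an energy here is an electronic energy at ωB97M-V/def2-TZVP on geometries from B3LYP-D3(BJ)/def2-SVP in the gas phase and a barrier is counted from the complex of the two partners. How high is the pass? The calculation gives a barrier of 36.4 kcal/mol at ωB97M-V/def2-TZVP//B3LYP-D3(BJ)/def2-SVP in the gas phase, in electronic energy, above the complex of the two partners.

What does it cost to bend each partner into shape? The electronic distortion energy of partner B at B3LYP-D3(BJ)/def2-SVP in the gas phase, 14.0 kcal/mol, is smaller than that of partner A, 23.7 kcal/mol. Against that stands an electronic interaction energy of -14.6 kcal/mol between the two distorted partners at the transition state at B3LYP-D3(BJ)/def2-SVP in the gas phase.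

And where does the step end? It closes with a -50.7 kcal/mol reaction energy at ωB97M-V/def2-TZVP//B3LYP-D3(BJ)/def2-SVP in the gas phase, in electronic energy, between the minima at the two ends of the path.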